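What stands on the reacting atoms? In the diene `CO[C:3]1=[CH:7][CH:5]=[CH:4]C1`, a ring of five atoms, C3 bears a methoxy group, while C7, C5 and C4 bear hydrogen alone. In the alkene `[CH2:9]=[C:8](C#N)C#N`, C8 bears two cyano groups and C9 is a plain methylene end.

Which bonds must change? C3-C8 forms and C4-C9 forms, giving the bicyclic product `CO[C@@:3]12[CH:7]=[CH:5][C@@H:4]([CH2:9][C:8]1(C#N)C#N)C2`. C7-C5 rises to a double bond, whereas C3-C7, C5-C4 and C8-C9 each drop to a single bond. At the transition state the reacting atoms form a ring of six atoms.

What would one expect from the structures alone? The forecaster reasoned that the methoxy group pushes electron density into the diene, and that the two cyano groups pull the empty orbital of the alkene down. The forecaster judged this pairing very favourable. It reasoned further that the five-membered ring already keeps the diene in its reactive shape, so the climb should cost little for two neutral molecules. For the reaction energy, the forecaster thought of two pi bonds traded for two sigma bonds. That trade was expected to release much energy.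

How high is the barrier? A convention comes before any value: unless something else is named, an energy here is an electronic energy at ωB97M-V/def2-TZVP on geometries from B3LYP-D3(BJ)/def2-SVP in the gas phase, and a barrier is counted from the separated molecules. On that footing the saddle point has a 1.4 kcal/mol barrier in electronic energy above the separated molecules at ωB97M-V/def2-TZVP//B3LYP-D3(BJ)/def2-SVP in the gas phase. On the height of the climb, the blind forecast of 8.0 kcal/mol for the barrier in electronic energy above the separated molecules at ωB97M-V/def2-TZVP//B3LYP-D3(BJ)/def2-SVP in the gas phase came out 6.6 kcal/mol too high.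

What does the product side give? The calculation finds a reaction energy in electronic energy between the separate, relaxed molecules of the two sides at ωB97M-V/def2-TZVP//B3LYP-D3(BJ)/def2-SVP in the gas phase that comes to -28.6 kcal/mol. The blind forecast of -38.0 kcal/mol for the reaction energy in electronic energy between the separate, relaxed molecules of the two sides at ωB97M-V/def2-TZVP//B3LYP-D3(BJ)/def2-SVP in the gas phase came out 9.4 kcal/mol too low.

What do other levels make of the same saddle point? Set side by side, on the geometries optimised at B3LYP-D3(BJ)/def2-SVP, the saddle point's and those of the minima on both sides, the barrier in electronic energy above the separated molecules in the gas phase comes to -5.0 kcal/mol at B3LYP-D3(BJ)/def2-SVP, -2.0 kcal/mol at B3LYP-D3(BJ)/def2-TZVP, 0.7 kcal/mol at M06-2X/def2-TZVP, -0.2 kcal/mol at ωB97X-D/6-311+G(d,p) and 1.4 kcal/mol at ωB97M-V/def2-TZVP.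

How does each stand against the geometry's own level? With the functional kept, going from B3LYP-D3(BJ)/def2-SVP to B3LYP-D3(BJ)/def2-TZVP//B3LYP-D3(BJ)/def2-SVP, in electronic energy in the gas phase, raises the barrier, counted from the separated molecules, by 3.0 kcal/mol. With another functional, going from B3LYP-D3(BJ)/def2-SVP to M06-2X/def2-TZVP//B3LYP-D3(BJ)/def2-SVP, in electronic energy in the gas phase, raises the barrier, counted from the separated molecules, by 5.7 kcal/mol. For the remaining one, going from B3LYP-D3(BJ)/def2-SVP to ωB97X-D/6-311+G(d,p)//B3LYP-D3(BJ)/def2-SVP, in electronic energy in the gas phase, raises the barrier, counted from the separated molecules, by 4.9 kcal/mol.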